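`CC[C:3](C)=[N+:5]=[N-:2].C[C:1](C)=[S:7]`

C3-S7 and N2-C1 are the two bonds to look for in `CC[C:3](C)=[N+:5]=[N-:2].C[C:1](C)=[S:7]>>CC[C@@:3]1(C)[N:5]=[N:2][C:1](C)(C)[S:7]1`. As drawn, from left to right, this step is a 1,3-dipolar cycloaddition of a diazo compound to a thiocarbonyl group. What are you looking at on the left? The diazo compound has C3 as its carbon end, and C3 carries a methyl group and an ethyl group. From C3 the chain runs to N5, with its formal plus charge, and on to N2, with its formal minus charge. Its partner is a thiocarbonyl compound: C1 carries two methyl groups and is double-bonded to S7. And on the right? You see one molecule, a ring of five atoms in the order C3, N5, N2, C1, S7. C3-S7 forms at the carbon end of the diazo compound, and N2-C1 forms at its nitrogen end. Which bonds are lost outright? None: C3-N5 drops to a single bond, and S7-C1 drops to a single bond. The formal charges on N5 and N2 are gone. What does C3 carry now? With N5 and S7 beside its methyl and ethyl groups, it has four different substituents, and the product is drawn with one configuration at that centre. A reaction energy is the difference between the separate, relaxed molecules of the two sides; electronic energies in the gas phase are used throughout; only the level of the energy changes: the geometries are those of B3LYP-D3(BJ)/def2-SVP. The reaction energy of this step is -35.4 kcal/mol at B3LYP-D3(BJ)/def2-SVP, -31.5 kcal/mol at B3LYP-D3(BJ)/def2-TZVP; that is a shift of +3.9 kcal/mol. In this class, with 71 steps counted, shifts run from +2.7 kcal/mol to +4.6 kcal/mol in eight cases of ten, with a median of +3.5 kcal/mol; among those counted, this step lies inside that span. As to a further step of the class, its reaction energy at B3LYP-D3(BJ)/def2-SVP plus 3.5 kcal/mol stands for the one at B3LYP-D3(BJ)/def2-TZVP, with a margin of 1.1 kcal/mol, as far as that span reaches from the median; the margin tells how well the one level can stand in for the other in this class, not how accurate either is. Applied to this step, the rule turns -35.4 kcal/mol into -31.9 kcal/mol (plus 3.5 kcal/mol), against -31.5 kcal/mol at B3LYP-D3(BJ)/def2-TZVP, 0.4 kcal/mol away, inside the margin. On the same geometries the more reliable ωB97M-V/def2-TZVP gives this step a reaction energy of -41.2 kcal/mol.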